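Notes on one step, so I can rebuild it later: `O[C@@H]1[C@@H]([C@@H](CO)O[C@H]1n1ccc(nc1=O)N)S(=O)([CH2:3])=O.[CH:8](=[CH2:1])C#N>>O=S([C@@H]1[C@@H](CO)O[C@@H](n2c(=O)nc(cc2)N)[C@@H]1O)(=O)[CH2:3][CH2:1][CH:8]C#N`.

C3-C1 has to form, and that is the only new bond in the drawing; no bond breaks. C1-C8 turns into a single bond. The change drawn is an attack of a carbon radical on an alkene that carries an acceptor group.

Neighbours next. C3 is a methylene carbon with an open valence, bonded to the sulfonyl sulfur. That sulfur is bonded to a five-membered ring holding one oxygen, and the ring also carries a hydroxyl group and a hydroxymethyl group. C1 is the unsubstituted methylene end of the alkene, and C8 carries the cyano group. In the product, C8 has the open valence, right beside the cyano group.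

What do I need to pin down? How close are C3 and C1 in the transition structure? Has C1-C8 stretched there, or does it look like the alkene of the reactant? How high is the barrier, and where does the step finish?

The transition state has a C3-C1 separation of 2.33 Å at the transition state. For the new bond, the product side has C3-C1 measuring 1.52 Å in the path's last minimum. Side by side, the alkene carbons show C1-C8 measuring 1.33 Å at the reactant end of the path, C1-C8 at 1.35 Å at the saddle and C1-C8 at 1.49 Å at the path's product end.

Now the height: numbers mean gas-phase free energy (298 K and 1 atm, low modes treated after Grimme), counted from the complex of the two partners. The coordinates and energies rest on OrbMol v2 (a neural network potential). For this step, the calculation shows a barrier that comes to 11.2 kcal/mol. The step finishes with a -24.9 kcal/mol reaction energy from one end of the path to the other. One conformer and arrangement of the partners was followed, and a lower one is not ruled out. The potential imitates ωB97M-V with def2-TZVPD.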